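Right, markers out. `C[C:3]1(C)[N:2]([CH3:9])[C@@H:4]1C>>C[C:3](C)=[N:2][CH:4](C)[CH3:9]` goes up on the left of the board and we call it the first reaction; `Nc1cc[cH:8][nH:1]1>>NC1=CC=[C-:8][NH2+:1]1` goes up on the right and we call it the second reaction.

We start on the left. What goes in is `C[C:3]1(C)[N:2]([CH3:9])[C@@H:4]1C`, a single molecule. It is an aziridine, a three-membered ring of one nitrogen and two carbons, and every ring position carries at least one methyl group. N2 is the ring nitrogen, and it bears the methyl group C9. C3 is the ring carbon with two methyl groups. C4 is the ring carbon with one methyl group and one hydrogen, and it is drawn as a stereocentre. We count thirteen bonds to hydrogen, all of them to carbon: four methyl groups and the lone hydrogen on C4.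

Now the changes. C4-C3 breaks, and with it the small ring opens along its carbon-carbon edge. N2-C9 breaks, which takes the methyl group off the nitrogen. C4-C9 forms, and that same methyl group lands on the carbon next door. N2-C3 rises to a double bond. The link between the nitrogen and the hydrogen-bearing carbon stays in place throughout. The atoms C4, C3, N2 and C9 close a ring of four at the saddle point. What comes out is `C[C:3](C)=[N:2][CH:4](C)[CH3:9]`, an open-chain imine. C3 keeps its two methyl groups and is doubly bonded to N2. C4 now carries two methyl groups and its hydrogen, which makes it the centre of an isopropyl group on nitrogen. New at the end are the carbon-nitrogen double bond and the isopropyl group; gone are the ring and the stereocentre. All thirteen hydrogens sit on the carbons where they began.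

All barriers here stand at ωB97M-V/def2-TZVP on geometries from B3LYP-D3(BJ)/def2-SVP in the gas phase; each barrier is counted from the minimum at the reactant end of the path. Zero-point and thermal terms come from a frequency calculation at B3LYP-D3(BJ)/def2-SVP, at 298.15 K. From electronic energy to free energy, the first reaction's barrier in kcal/mol reads 88.9 (electronic energy), 86.6 (zero-point energy added), 86.5 (enthalpy), 86.9 (free energy, harmonic, 1 atm), 86.9 (free energy, low modes after Grimme, 1 M).

Now to the right of the board. What goes in is `Nc1cc[cH:8][nH:1]1`, again a single molecule. It is a pyrrole, a five-membered ring of four carbons and one nitrogen, with an amino group on one of the carbons next to the ring nitrogen. N1 is the ring nitrogen, and it carries one hydrogen. C8 is the ring carbon on the other flank of N1, away from the amino group, and it carries H8. We count six bonds to hydrogen: three on ring carbons, one on N1 and two in the amino group.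

Now the changes on this side. C8-H8 breaks and N1-H8 forms: the hydrogen hops from a ring carbon to the adjacent ring nitrogen. The atoms C8, H8 and N1 close a ring of three at the saddle point. What comes out is `NC1=CC=[C-:8][NH2+:1]1`. N1 now holds two hydrogens and a positive formal charge. C8 holds a negative formal charge and has given up its hydrogen. The other ring carbons are drawn with two localised double bonds. New at the end is the pair of opposite formal charges on neighbouring ring atoms; the five-membered ring and the amino group are still there.

The second reaction's barrier in kcal/mol: electronic energy 89.7; with zero-point energy 86.0; enthalpy 85.9; free energy (harmonic, 1 atm) 86.2; free energy (low modes after Grimme, 1 M) 86.1.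

Each arrow on the board has one molecule at its tail.

From 1 atm to 1 M neither free-energy barrier moves: in each reaction one species becomes one saddle point. Apart from the standard state, the last step moves the first reaction's barrier by 0.0 and the second's by -0.1 kcal/mol: the low modes' treatment after Grimme.

Side by side now: one or more of the bonds that form or break in the second reaction end at a hydrogen atom, in the first reaction none does; both start from one molecule and end as one. We read some further likenesses off the drawings. Both molecules are nitrogen rings, and in both a group travels between the ring nitrogen and a ring carbon bonded to it. The directions are opposite: the methyl group goes from nitrogen to carbon, the hydrogen from carbon to nitrogen. The unlikenesses are many. The aziridine is saturated and its ring opens; the pyrrole is unsaturated and its ring stays closed. The imine is drawn free of formal charges, while the pyrrole's product carries two. The changing bonds close a ring of four on the left and a ring of three on the right.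

For the methyl shift that opens the aziridine and the hydrogen shift on the pyrrole, in electronic energy and in free energy (low modes after Grimme, 1 M) alike the two barriers lie within 1.0 kcal/mol of each other. We place the methyl shift in its family: among the 2,894 reactions from one molecule with no hydrogen among the atoms whose bonds form or break, whose changing bonds close a ring of four, the zero-point step has a median of -1.9 and its first and last tenth at -3.3 and -0.8 kcal/mol: the first reaction's, -2.3 kcal/mol, lies between these two tenths. Next the hydrogen shift from carbon to nitrogen: -3.7 kcal/mol is the second reaction's zero-point step; the 624 reactions from one molecule, where a hydrogen goes from carbon to nitrogen, have a median of -3.9, with the first tenth at -4.9 and the last at -3.1 kcal/mol: it lies between the two tenths. Back to our own pair: adding zero-point energy moves the second reaction's barrier by -3.7 and the first reaction's by -2.3 kcal/mol: the second reaction's step is the lower by 1.4 kcal/mol. Counting bonds to hydrogen off the drawings, we get thirteen for the aziridine and six for the aminopyrrole; the first reaction has thirteen modes above 2,500 cm-1 in the reactant and thirteen at the saddle point; the second has six and five; in both the first count equals the number of bonds to hydrogen atoms. Sorted into hydrogen stretches and everything else, the modes above 2,500 cm-1 move the first reaction's barrier by +0.3 and the second's by -4.8 kcal/mol: the second reaction's part is the lower by 5.1 kcal/mol; all other modes together move the first's by -2.6 and the second's by +1.1 kcal/mol. With a hydrogen on the move in the pyrrole and a methyl group in the aziridine, the zero-point step is the lower where a hydrogen is among the atoms whose bonds form or break, as in 79 of 100 pairs of this kind. The modes above 2,500 cm-1 are the stretches of the bonds to hydrogen; in the second reaction the one such bond that breaks has no stretch of that kind at the saddle point: it has become the motion over the barrier, which carries no zero-point energy: so the second reaction's barrier with zero-point energy falls.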